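`C[S@:5](=[O:9])[CH2:8][CH2:6]C(F)(F)F`

Start with the bonds, class. H6-O9 forms. H6-C6 breaks. C8-S5 breaks. C6-C8 rises to a double bond. S5-O9 drops to a single bond. That is the whole list, and you can read every entry off the drawn structures.

Here is the reactant with its labels: `C[S@:5](=[O:9])[CH2:8][CH2:6]C(F)(F)F`. Look at what is attached to what. S5 carries a methyl group, the oxygen O9 and the methylene carbon C8. C8 is joined to C6, and C6 carries the trifluoromethyl group and the hydrogen H6. Now the products: `C[S:5][OH:9]` and `FC(F)(F)[CH:6]=[CH2:8]`. In one of them the former H6 sits on O9, and O9 is still attached to S5. In the other you find C6 and C8 as the two ends of an alkene, with the trifluoromethyl group still on C6. One molecule has become two.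

What is open? You have a hydrogen that changes its partner and a bond between carbon and sulfur that is given up. Do the two bonds to H6 change together or one after the other? Where on the path does the transition state lie? How high is the barrier?

Two conventions are needed for the walk along the path. To begin with, bond orders are Wiberg bond orders in the IAO basis. Also, energies are given in electronic energy at B3LYP-D3(BJ)/def2-SVP in the gas phase, unless something else is named, and a barrier is counted from the minimum at the reactant end of the path.

Go to the reactant end and look at three distances: from H6 to O9, from H6 to C6, and from C8 to S5. The optimised path shows that at 1% of the stretch of the path in which the bonds change the electronic energy at B3LYP-D3(BJ)/def2-SVP in the gas phase is 5.4 kcal/mol above the minimum at the reactant end of the path, with H6-O9 at 1.92 Å (bond order 0.06), H6-C6 at 1.11 Å (0.86), C8-S5 at 1.95 Å (0.80).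

Keep your eye on H6 now. How do its two bonds behave relative to each other? In the calculation, along the path H6-C6 and H6-O9 change together.

And where is the top? You will find that the transition state lies at 39% of the stretch of the path in which the bonds change. How high is it? The path itself has a barrier in electronic energy above the minimum at the reactant end of the path at B3LYP-D3(BJ)/def2-SVP in the gas phase that comes to 22.9 kcal/mol. On the same geometries a second method yields a barrier in electronic energy above the minimum at the reactant end of the path at ωB97M-V/def2-TZVP//B3LYP-D3(BJ)/def2-SVP in the gas phase that comes to 33.9 kcal/mol.

Pass over the top and go on to the product end. Look again at the same three distances, and ask yourself where H6 now stands and how things are between C8 and S5. Computed for that end, at 96% of the stretch of the path in which the bonds change the electronic energy at B3LYP-D3(BJ)/def2-SVP in the gas phase is 11.2 kcal/mol above the minimum at the reactant end of the path, with H6-O9 at 0.98 Å (bond order 0.81), H6-C6 at 2.05 Å (0.05), C8-S5 at 2.87 Å (0.10).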